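Question: for the addition of `O=C/C=C/Cl` to the furan ring of `C=C/C=C/c1ccco1`, how high is the barrier at each level applied to the optimised structures, and what is the reaction energy at each?

Answer. The structures come as `C=C/C=C/[c:6]1o[cH:2][cH:3][cH:7]1.O=C/[CH:5]=[CH:1]/Cl>>C=C/C=C/[C@@:6]12O[C@@H:2]([CH:3]=[CH:7]1)[C@@H:5](C=O)[C@@H:1]2Cl`. In the furan partner, C6 and C2 are the two ring carbons next to the ring oxygen. C6 carries the butadienyl side chain, while C2 carries only hydrogen. C7 and C3 are the remaining two ring carbons. In the other partner, C1 bears the chlorine and C5 bears the aldehyde group. The product shows what must happen: C6-C1 forms and C2-C5 forms. C6-C7 drops to a single bond, C3-C2 drops to a single bond and C1-C5 drops to a single bond, while C7-C3 rises to a double bond. The side chain and the aldehyde group are drawn unchanged on both sides. At the saddle point the reacting atoms form a ring of six atoms, in the endo arrangement, with the aldehyde carbonyl group s-cis to the reacting C1-C5 double bond.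

How high does that saddle point lie, and where does the product lie against the starting molecules? One convention is needed beforehand: what follows is electronic energy at B3LYP-D3(BJ)/def2-SVP in the gas phase wherever nothing else is named, with each barrier counted from the separated molecules. At the geometry's own level the calculation finds a barrier of 21.0 kcal/mol in electronic energy above the separated molecules at B3LYP-D3(BJ)/def2-SVP in the gas phase. The balance of the two sides comes out as a 0.2 kcal/mol reaction energy in electronic energy between the separate, relaxed molecules of the two sides at B3LYP-D3(BJ)/def2-SVP in the gas phase.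

What do single points at the other two levels give? The next level yields a barrier of 22.8 kcal/mol in electronic energy above the separated molecules at ωB97X-D/6-311+G(d,p)//B3LYP-D3(BJ)/def2-SVP in the gas phase. As for the shift, set against B3LYP-D3(BJ)/def2-SVP, ωB97X-D/6-311+G(d,p)//B3LYP-D3(BJ)/def2-SVP raises the barrier, counted from the separated molecules, by 1.9 kcal/mol, both in electronic energy in the gas phase. For the two sides it has a -6.1 kcal/mol reaction energy in electronic energy between the separate, relaxed molecules of the two sides at ωB97X-D/6-311+G(d,p)//B3LYP-D3(BJ)/def2-SVP in the gas phase.

The remaining level returns a barrier of 22.1 kcal/mol in electronic energy above the separated molecules at ωB97M-V/def2-TZVP//B3LYP-D3(BJ)/def2-SVP in the gas phase. Here, set against B3LYP-D3(BJ)/def2-SVP, ωB97M-V/def2-TZVP//B3LYP-D3(BJ)/def2-SVP raises the barrier, counted from the separated molecules, by 1.1 kcal/mol, both in electronic energy in the gas phase. Its value for the two sides is a -7.6 kcal/mol reaction energy in electronic energy between the separate, relaxed molecules of the two sides at ωB97M-V/def2-TZVP//B3LYP-D3(BJ)/def2-SVP in the gas phase.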